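`O=[N+]([O-])c1cccc([N:1]=[N+:4]=[N-:9])c1.FC(F)(F)[C:2]#[N:3]`

The azide chain runs N1, N4, N9, and N1 is bonded directly to a benzene ring. That ring carries a nitro group meta to N1. In the other molecule, a triple bond joins C2 to N3, and C2 carries a trifluoromethyl group.

The step as drawn is `O=[N+]([O-])c1cccc([N:1]=[N+:4]=[N-:9])c1.FC(F)(F)[C:2]#[N:3]>>O=[N+]([O-])c1cccc(-[n:1]2[n:4][n:9][n:3][c:2]2C(F)(F)F)c1`

The step drawn here, read from left to right, is a 1,3-dipolar cycloaddition of an organic azide to a nitrile.

The new bonds are N1-C2 and N9-N3. The product holds a five-membered ring of four nitrogen atoms and one carbon atom.

One saddle point separates these structures, yet several numbers can bear the name of its barrier. Which number serves as the starting point, and how far do the others lie from it?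

Unless something else is named, an energy here is an electronic energy at ωB97M-V/def2-TZVP on geometries from B3LYP-D3(BJ)/def2-SVP in the gas phase, and a barrier is counted from the separated molecules. Counted that way, the step faces a 21.5 kcal/mol barrier in electronic energy above the separated molecules at ωB97M-V/def2-TZVP//B3LYP-D3(BJ)/def2-SVP in the gas phase.

What happens once the vibrations enter the energy? The step then has a 22.3 kcal/mol barrier in electronic energy with zero-point energy above the separated molecules at ωB97M-V/def2-TZVP//B3LYP-D3(BJ)/def2-SVP in the gas phase.

And enthalpy? Here the calculation arrives at a 21.9 kcal/mol barrier in enthalpy above the separated molecules at ωB97M-V/def2-TZVP//B3LYP-D3(BJ)/def2-SVP in the gas phase.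

How high does the saddle point stand in free energy? The harmonic treatment yields a 34.6 kcal/mol barrier in free energy (harmonic, 1 atm) above the separated molecules at ωB97M-V/def2-TZVP//B3LYP-D3(BJ)/def2-SVP in the gas phase.

Does the treatment of soft vibrations matter? In the treatment of low modes after Grimme, the entropy of each vibration lies between that of a harmonic oscillator and that of a free rotor, the softer the vibration the closer to the rotor, while zero-point energy and enthalpy stay harmonic. This treatment yields a 35.8 kcal/mol barrier in free energy (low modes after Grimme, 1 atm) above the separated molecules at ωB97M-V/def2-TZVP//B3LYP-D3(BJ)/def2-SVP in the gas phase.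

What does the standard state do? The harmonic route on the new standard state yields a 32.7 kcal/mol barrier in free energy (harmonic, 1 M) above the separated molecules at ωB97M-V/def2-TZVP//B3LYP-D3(BJ)/def2-SVP in the gas phase. The route through low modes yields a 33.9 kcal/mol barrier in free energy (low modes after Grimme, 1 M) above the separated molecules at ωB97M-V/def2-TZVP//B3LYP-D3(BJ)/def2-SVP in the gas phase.

Does the number depend on the method, with the geometries left alone? With the saddle point and the minima on both sides kept as optimised at B3LYP-D3(BJ)/def2-SVP, the barrier in electronic energy above the separated molecules in the gas phase comes to 16.4 kcal/mol at B3LYP-D3(BJ)/def2-SVP, 24.6 kcal/mol at M06-2X/def2-TZVP, 19.7 kcal/mol at PBE0-D3(BJ)/def2-TZVP and 21.5 kcal/mol at ωB97M-V/def2-TZVP.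

What is the gap to the method that produced the geometries? Set against B3LYP-D3(BJ)/def2-SVP, M06-2X/def2-TZVP//B3LYP-D3(BJ)/def2-SVP raises the barrier, counted from the separated molecules, by 8.2 kcal/mol, both in electronic energy in the gas phase. Likewise, set against B3LYP-D3(BJ)/def2-SVP, PBE0-D3(BJ)/def2-TZVP//B3LYP-D3(BJ)/def2-SVP raises the barrier, counted from the separated molecules, by 3.3 kcal/mol, both in electronic energy in the gas phase.

What does a continuum solvent do to the barrier? Going from the gas phase to a conductor-like polarizable continuum model of acetonitrile at B3LYP-D3(BJ)/def2-SVP, in electronic energy, moves the barrier, counted from the separated molecules, by 0.5 kcal/mol, which counts as about the same. A second solvent comes in two models. With the first of them, going from the gas phase to a conductor-like polarizable continuum model of toluene at B3LYP-D3(BJ)/def2-SVP, in electronic energy, moves the barrier, counted from the separated molecules, by 0.4 kcal/mol, which counts as about the same. With the other, going from the gas phase to the SMD (solvation model based on density) continuum model of toluene at B3LYP-D3(BJ)/def2-SVP, in electronic energy, lowers the barrier, counted from the separated molecules, by 1.1 kcal/mol.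

Where does the path end?

The step has a reaction energy of -26.2 kcal/mol in electronic energy between the minima at the two ends of the path at B3LYP-D3(BJ)/def2-SVP in the gas phase.

The step shows a reaction energy of -29.7 kcal/mol in electronic energy between the minima at the two ends of the path at ωB97M-V/def2-TZVP//B3LYP-D3(BJ)/def2-SVP in the gas phase.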